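I read the drawing before anything else. The diene is `F/[CH:8]=[CH:6]/[CH:7]=[CH2:5]` and the aldehyde is `c1coc([CH:4]=[O:2])n1`. Fluorine sits on C8, one end of the diene. C5, the other end, carries no group. C4 is the aldehyde carbon and it bears the oxazole ring. O2 is the aldehyde oxygen. The reaction as drawn is `F/[CH:8]=[CH:6]/[CH:7]=[CH2:5].c1coc([CH:4]=[O:2])n1>>F[C@H:8]1[CH:6]=[CH:7][CH2:5][O:2][C@H:4]1c1ncco1`. Two bonds form: C8-C4 and C5-O2. The new ring has six atoms: C8, C6, C7, C5, O2 and C4. C6-C7 rises to a double bond. C8-C6 drops to a single bond. C7-C5 drops to a single bond. C4-O2 drops to a single bond.

In the other member, `CS/[CH:8]=[CH:6]/[CH:7]=[CH2:5]`, the methylthio group stands on C8 in place of fluorine. The aldehyde stays as it is. The one change sits on an atom that gains a bond.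

What would that change do? The forecaster reasoned that the oxazole ring would deplete the aldehyde further. It reasoned that the barrier would hang on how strongly the group on C8 would push electron density into the diene. The forecaster thought that the inductive pull of fluorine would largely cancel its lone-pair donation. The forecaster reasoned that sulfur would donate far more effectively. The size of the methylthio group should eat into that gain, but it should leave the gain standing. The forecaster expected the methylthio member to have the lower barrier, and it guessed a size for the gap.

In the calculation, energies are given in electronic energy at ωB97M-V/def2-TZVP//B3LYP-D3(BJ)/def2-SVP in the gas phase and a barrier is counted from the separated molecules, unless something else is named. As to the order of the pair, the blind forecast that the methylthio member would have the lower barrier holds: the barrier in electronic energy above the separated molecules at ωB97M-V/def2-TZVP//B3LYP-D3(BJ)/def2-SVP in the gas phase for the fluoro member, 24.5 kcal/mol, is higher than that for the methylthio member, 22.9 kcal/mol. The blind forecast of 3.0 kcal/mol for the gap by which the methylthio member would lie below the other, both barriers taken in electronic energy above the separated molecules at ωB97M-V/def2-TZVP//B3LYP-D3(BJ)/def2-SVP in the gas phase, came out 1.4 kcal/mol too large, which counts as a hit. Set side by side, the barrier in electronic energy above the separated molecules at ωB97M-V/def2-TZVP//B3LYP-D3(BJ)/def2-SVP in the gas phase of the fluoro member lies 1.6 kcal/mol above that of the methylthio member. For a second look at the pair, the barrier in electronic energy above the separated molecules at B3LYP-D3(BJ)/def2-SVP in the gas phase for the fluoro member, 19.3 kcal/mol, is higher than that for the methylthio member, 16.4 kcal/mol.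

Now the transition states. The group sits on C8. The bond to ask about next is C8-C4. In the optimised structures, C8-C4 at the transition state of the fluoro member, 2.10 Å, is shorter than that bond at the transition state of the methylthio member, 2.22 Å. Then the other new bond, C5-O2. C5-O2 at the transition state of the methylthio member, 1.84 Å, is shorter than that bond at the transition state of the fluoro member, 1.95 Å.

I turn to bond orders, and the bond orders are of Wiberg's kind, in the IAO basis, at B3LYP-D3(BJ)/def2-SVP. How far have the two forming bonds come? The mean share of their change in bond order that the two forming bonds have made at the transition state of the methylthio member, 44%, and that at the transition state of the fluoro member, 43%, are about the same. How evenly do they change? The synchronicity at the transition state of the fluoro member, 1.00, is larger than that at the transition state of the methylthio member, 0.85. And the place on the path? The transition state is central in both members. Where does the step end? The reaction energy in electronic energy between the separate, relaxed molecules of the two sides at ωB97M-V/def2-TZVP//B3LYP-D3(BJ)/def2-SVP in the gas phase for the methylthio member, -25.3 kcal/mol, and that for the fluoro member, -26.2 kcal/mol, are about the same.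

Which way does the C8-C4 distance go with the barrier in this pair?

In this pair the lower barrier in electronic energy above the separated molecules at ωB97M-V/def2-TZVP//B3LYP-D3(BJ)/def2-SVP in the gas phase goes with the longer C8-C4 distance at the transition state.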